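`O=C1CC[N+:5](=[CH2:4])[N-:8]1.Cl[C:6]#[CH:9]>>O=C1CC[N:5]2[CH2:4][CH:9]=[C:6](Cl)[N:8]12`

`O=C1CC[N+:5](=[CH2:4])[N-:8]1.COC[C:6]#[CH:9]>>COC[C:6]1=[CH:9][CH2:4][N:5]2CCC(=O)[N:8]21`

The pair shown is made of two reactions of a single class: each time, from left to right as drawn, a 1,3-dipolar cycloaddition of an azomethine imine to an alkyne.

The chloro member and the methoxymethyl member have the same azomethine imine on the left-hand side: a five-membered ring of two adjacent nitrogen atoms, a carbonyl carbon and two methylene carbons. In it, N5 carries a formal positive charge and the exocyclic methylene carbon C4, while N8, bonded to the carbonyl carbon, carries a formal negative charge. Beside it stands a terminal alkyne, with the hydrogen on C9 and the varied group on C6. The right-hand side of each reaction is one neutral bicyclic molecule, two five-membered rings sharing a nitrogen-nitrogen bond. In both reactions C4-C9 forms and N8-C6 forms. C4-N5 drops to a single bond, and C9-C6, triple on the left, is double on the right. Both formal charges are gone, and no bond is lost outright. The one group that is changed sits on C6, an atom whose bonds change, on both sides. In the chloro member a chlorine atom is bonded directly to C6. In the methoxymethyl member the group's methylene carbon is bonded to C6, with its oxygen and methyl carbon beyond that. On the right-hand side C6 is a ring atom bonded to N8 and C9, and the group is its exocyclic substituent.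

Two reaction energies within 1.0 kcal/mol of each other are too close to call; otherwise the more negative one is named as the lower; either member's reaction energy is a difference between the separate, relaxed molecules of the two sides: right-hand side less left-hand side; neither the kind of energy nor the level changes: each number is an electronic reaction energy at B3LYP-D3(BJ)/def2-SVP; reactants and products keep their gas-phase structures, and the solvent model is applied to these in a single-point calculation.

The chloro member has a reaction energy of -62.9 kcal/mol in the gas phase, the methoxymethyl member one of -63.4 kcal/mol: too close to call, the difference being 0.5 kcal/mol.

In a conductor-like polarizable continuum model of acetonitrile the chloro member shows a reaction energy of -55.3 kcal/mol, the methoxymethyl member one of -53.9 kcal/mol; the two differ by 1.4 kcal/mol, with the chloro member the lower.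

Subtracting the chloro member's reaction energy from the methoxymethyl member's gives the energy of a formal exchange: the methoxymethyl member's reaction forwards, the chloro member's backwards.

Putting the conductor-like model of acetonitrile in place of the gas phase shifts the chloro member's reaction energy by +7.6 kcal/mol and the methoxymethyl member's by +9.5 kcal/mol; the difference between the two changes by 1.9 kcal/mol, from -0.5 kcal/mol to +1.4 kcal/mol.

For this class the count runs over 263 pairs, which draw on 257 reactions: one reaction energy shifts by 5.7 kcal/mol and a pair's difference by 0.6 kcal/mol (median sizes); in eight pairs out of ten the difference changes by 1.3 kcal/mol at most; a lower member is named in the gas phase in 197 pairs; in the conductor-like model of acetonitrile that member stays lower in 179, gives way in none, and the call is too close in 18; the pairs counted for the class include this pair.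

In the case of one more pair from this class, the difference in the conductor-like model of acetonitrile can be put equal to the one in the gas phase, a rule that is off by 1.3 kcal/mol or less eight times out of ten; in 179 of the 197 ranked pairs the lower member stays the same; for a single reaction energy the median shift is 5.7 kcal/mol: at least twice a difference's 0.6 kcal/mol; agreement between the two settings is counted; the accuracy of the continuum model is a separate matter.

This pair: a change of 1.9 kcal/mol in the difference, outside the 1.3 kcal/mol that covers eight pairs in ten; and a ranking is possible in the conductor-like model of acetonitrile (the chloro member lower) but not in the gas phase.

How often such an estimate holds was counted on some computed cases of the class; for further cases it may hold less often.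

With the geometries unchanged, a better level, ωB97M-V/def2-TZVP, gives gas-phase reaction energies of -61.3 kcal/mol for the chloro member and -60.5 kcal/mol for the methoxymethyl member.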